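Look at the two drawings with me and find the bonds that change. The reactant is `[H]/N=C/[N+:7](N)([O-:8])[CH:3]=C`, the product `[H]/N=C/[N:7](N)[O:8][CH:3]=C`. In the reactant N7 carries a formal positive charge and four neighbours: the imine carbon, an amino nitrogen, the negatively charged O8, and the vinyl carbon C3. In the product N7 is neutral, and C3 is attached to O8. What has happened? C3-O8 forms and N7-C3 breaks, while the bond between N7 and O8 is drawn on both sides of the arrow. The vinyl group moves from one atom to its neighbour, so the reacting atoms N7, O8 and C3 form a ring of three atoms at the transition state. Now the question for today: which other reactions change the same bonds, and what do their barriers tell you about this one before you compute it?

The class is defined by the bonds that form and break (C3-O8 forms, and N7-C3 breaks), by one reactant molecule and by the RGD1 data set, computed anew at B3LYP-D3(BJ)/def2-SVP; nothing else is shared by rule. The numbers of the class are counted over the 47 reactions of this class from the RGD1 data set that we have computed anew, each with a path of our own that joins its two ends.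

You need a convention before you hear an energy: what follows is electronic energy at ωB97M-V/def2-TZVP on geometries from B3LYP-D3(BJ)/def2-SVP in the gas phase wherever nothing else is named, with each barrier counted from the minimum at the reactant end of the path. Where does the middle of the class lie? The collected calculations yield a median barrier of the class of 27.2 kcal/mol in electronic energy above the minimum at the reactant end of the path. That median is your anchor; it is not this reaction's barrier. And toward the bottom of the spread? There you find a 10th-percentile barrier of the class of 18.2 kcal/mol.

What does the card say for our molecule? Here is the outcome: the class card's estimate of 26.9 kcal/mol for the barrier in electronic energy above the minimum at the reactant end of the path at ωB97M-V/def2-TZVP//B3LYP-D3(BJ)/def2-SVP in the gas phase, made without this reaction, came out 6.5 kcal/mol too low. How good is such an estimate across the set? Testing the card on itself leaves a mean absolute error of 8.0 kcal/mol for the card's own estimate of the barrier in electronic energy (the median of the other members), each member left out in turn. You can also count the close hits: for 15% of the members the left-out estimate lies within two kcal/mol of the calculated barrier.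

Now turn to the reaction itself. Its own path has a barrier of 33.4 kcal/mol in electronic energy above the minimum at the reactant end of the path at ωB97M-V/def2-TZVP//B3LYP-D3(BJ)/def2-SVP in the gas phase. And what lies on the other side of the saddle point? The path ends with a reaction energy of -22.3 kcal/mol in electronic energy between the minima at the two ends of the path at ωB97M-V/def2-TZVP//B3LYP-D3(BJ)/def2-SVP in the gas phase. Where on the path does the saddle point sit? According to the calculation, the transition state is early.

The lengths remain. Take the breaking bond across the class: its transition states show a median N7-C3 length of 1.59 Å at the transition states of the class and a 90th-percentile N7-C3 length of 1.99 Å. For the forming bond they show a 90th-percentile C3-O8 length of 2.05 Å. How did the card do on our forming bond? For that one, the class card's estimate of 1.71 Å for C3-O8 at the transition state, made without this reaction, came out 0.01 Å too long. For the breaking bond, the class card's estimate of 1.59 Å for N7-C3 at the transition state, made without this reaction, came out 0.05 Å too long. The optimised saddle point of this reaction has lengths of 1.70 Å for C3-O8 and 1.54 Å for N7-C3 at the transition state. Which of the two bonds has come further there? One definition is needed: by bond order is meant the Wiberg bond order in the IAO basis, at B3LYP-D3(BJ)/def2-SVP. With that in hand, at the transition state, C3-O8 is further along than N7-C3.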